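Bonds first. In `N#CC[C@@H:1]1[C:4](=O)[CH:8]=[C:2]1Cl>>N#CC/[CH:1]=[C:2](\Cl)[CH:8]=[C:4]=O` one bond has to break: C4-C1, the ring bond between the carbonyl carbon C4 and C1, the carbon that carries the cyanomethyl group. No bond forms between atoms that start apart. The other changes are changes of order. C4-C8 rises to a double bond, so C4 ends up doubly bonded to both C8 and the oxygen. C2-C1 rises to a double bond, and C8-C2 drops to a single bond.

The reactant contains a four-membered ring. Going round it, C1 is joined to C4, C4 to C8, C8 to C2 and C2 back to C1. The chlorine sits on C2, and C8 and C1 each carry one hydrogen. The product is an open chain with no ring left, and its chlorine is still on C2. The cyano group stands at the far end of the side chain, and none of its bonds changes.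

As drawn, from left to right, this step is an electrocyclic ring opening of a cyclobutenone to a vinylketene.

Anyone who makes a compound like this wants a few plain answers. How much energy does it take to break the ring? Where on the path does the transition state lie? How many stages does the change take? And how do the two ends of the path compare in energy?

Some bookkeeping comes before any numbers. Throughout, energies are given in electronic energy at B3LYP-D3(BJ)/def2-SVP in the gas phase, unless something else is named, and a barrier is counted from the minimum at the reactant end of the path. Wherever I quote a bond order, the bond orders are of Wiberg's kind, in the IAO basis.

The bond to watch on the climb is the ring bond that has to go, so that is where we look. In the calculation, 23% into the stretch of the path in which the bonds change, the electronic energy at B3LYP-D3(BJ)/def2-SVP in the gas phase stands at 13.7 kcal/mol above the minimum at the reactant end of the path; C4-C1 is 1.75 Å long (bond order 0.78).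

Next comes the top of the climb, and the question of its place on the path. As for that place, the transition state lies at 59% of the stretch of the path in which the bonds change. Judged by how far the bond changes have come, the transition state is central. How far along does the ring bond get its change? For that bond, C4-C1 is half changed at 55% of the stretch of the path in which the bonds change. And how many stages are there? Along the path the bonds change in one stage.

Now the price of getting over the top. The computed climb comes out as a 22.6 kcal/mol barrier in electronic energy above the minimum at the reactant end of the path at B3LYP-D3(BJ)/def2-SVP in the gas phase. Beside it stands a 25.9 kcal/mol barrier in electronic energy above the minimum at the reactant end of the path at ωB97M-V/def2-TZVP//B3LYP-D3(BJ)/def2-SVP in the gas phase.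

Beyond the transition state, the same two carbons are the ones to check again. Next, 75% into the stretch of the path in which the bonds change, the electronic energy at B3LYP-D3(BJ)/def2-SVP in the gas phase stands at 19.6 kcal/mol above the minimum at the reactant end of the path; C4-C1 is 2.28 Å long (bond order 0.22). At 75% of that stretch the path is not yet at its end: the energy there lies 21.2 kcal/mol above the minimum at the product end of the path. The calculation gives a reaction energy of -1.6 kcal/mol in electronic energy between the minima at the two ends of the path at B3LYP-D3(BJ)/def2-SVP in the gas phase.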